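On the left of `C1CC1[C:8]([O:6][CH2:2][CH:4]=[CH2:1])=[S:7]>>C1CC1[C:8](=[O:6])[S:7][CH2:1][CH:4]=[CH2:2]`, C8 carries a cyclopropyl ring, a double bond to S7 and a single bond to O6, and O6 carries an allyl chain that runs from C2 through C4 to the terminal methylene C1. The step drawn here, read from left to right, is a concerted [3,3] rearrangement of an O-allylic thiono compound to the S-allylic thiolo compound. S7-C1 is the new bond, joining the sulfur to the terminal carbon of the chain, and O6-C2 breaks. Between the two heteroatoms, C8-O6 rises to a double bond and S7-C8 drops to a single bond. Along the chain, C2-C4 rises to a double bond and C4-C1 drops to a single bond. In `[CH2:2]=[CH:4][CH2:1][S:7][C:8](=[O:6])C1CC1`, C8 bears a carbonyl oxygen, S7 bears the allyl chain through C1, and C2 is now the terminal methylene. The geometries come from B3LYP-D3(BJ)/def2-SVP; the barriers, electronic energies in the gas phase, count from the reactant at its lowest located minimum. The path computed for this step runs through the chair saddle point. This step's barrier is 30.1 kcal/mol at B3LYP-D3(BJ)/def2-SVP and 34.4 kcal/mol at ωB97M-V/def2-TZVP: it moves by +4.3 kcal/mol. Over 201 steps of the class, computed alike, that change has a median of +5.1 kcal/mol; its middle eight tenths run from +4.1 kcal/mol to +5.8 kcal/mol: this step lies inside that span. An estimate for a next step of the class computed alike: its barrier at B3LYP-D3(BJ)/def2-SVP and the class's median on top, 1.0 kcal/mol either way, for the barrier at ωB97M-V/def2-TZVP; eight of ten or more of the counted steps bear that out. With nothing added this step's barriers at B3LYP-D3(BJ)/def2-SVP and at ωB97M-V/def2-TZVP lie 4.3 kcal/mol apart; once the median is added the distance is 0.8 kcal/mol (the sum: 35.2 kcal/mol): within the allowance. This step is one of the 201 steps counted.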